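For the step `CC(=O)N[c:9]1o[cH:6][cH:8][cH:3]1.COC(=O)[CH:1]=[O:7]>>COC(=O)[C@@H:1]1[C@@H:6]2O[C@@:9](NC(C)=O)([CH:3]=[CH:8]2)[O:7]1`, how far off was a forecast made from the structures alone, and in which direction?

The forecaster thought that the acetamido group should make the furan ring strongly nucleophilic, and it thought that the ester group should make the neighbouring aldehyde carbonyl very electrophilic. The forecaster reasoned that the two new bonds should therefore not form in step.

The step drawn here, read from left to right, is a hetero-Diels-Alder reaction of a diene with a heterodienophile.

Partner A is `CC(=O)N[c:9]1[cH:3][cH:8][cH:6]o1`, which bears C3, C6, C8 and C9, and partner B is `COC(=O)[CH:1]=[O:7]`, which bears C1 and O7.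

Let us read the drawing slowly, atom by atom. The ring of partner A holds C9, the ring oxygen, C6, C8 and C3, in that sequence. C9 carries the amide nitrogen, and C6 carries a hydrogen. Partner B brings the carbonyl C1-O7, and C1 also bears a hydrogen and the ester group. Two bonds form, C6-C1 and C9-O7. A new ring of six atoms closes through C1, C6, C8, C3, C9 and O7, while the old ring oxygen stays as a bridge between C6 and C9. C8-C3 rises to a double bond. C6-C8 and C3-C9 each drop to a single bond, and C1-O7 drops to a single bond too. Keep those atoms in view.

From here the forecaster reasoned that C6 should be the nucleophilic end of the ring and that C1 should be the electrophilic centre. The forecaster expected C6-C1 to be the shorter contact at the transition state, with O7 still some way from C9. The forecaster argued that the ring oxygen and the nitrogen on C9 could let that carbon bear charge while O7 was still distant. The forecaster judged that the match between the partners should lower the barrier, and it judged that giving up the intact furan ring should raise it. The forecaster concluded that the transition state should be early, with the ring still flat and one bond only just begun.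

Now we open the calculation and take the lengths, then the energies, then the state of the bonds, one at a time. Along the computed route, the path has a single stage.

Take the carbon-carbon contact, where the optimised transition state has C6-C1 measuring 1.82 Å at the transition state. The forecast of 2.05 Å for C6-C1 turned out 0.23 Å too long. For scale, the path ends with C6-C1 measuring 1.58 Å at the product end of the path.

Turning to the contact through oxygen, the same structure shows C9-O7 measuring 2.06 Å at the transition state. The forecast of 2.60 Å for C9-O7 turned out 0.54 Å too long. The matching end point is C9-O7 measuring 1.46 Å at the product end of the path.

Energies come next, and for them the level is M06-2X/def2-TZVP//B3LYP-D3(BJ)/def2-SVP in the gas phase, the energies are given in electronic energy and a barrier is counted from the separated molecules, unless something else is named. The orbitals of the separate molecules are a good place to begin. Partner A has the HOMO of partner A at -5.7 eV at B3LYP-D3(BJ)/def2-SVP and the LUMO of partner A at -0.3 eV at B3LYP-D3(BJ)/def2-SVP. Partner B has the HOMO of partner B at -7.5 eV at B3LYP-D3(BJ)/def2-SVP and the LUMO of partner B at -2.5 eV at B3LYP-D3(BJ)/def2-SVP. The gap from the HOMO of partner A to the LUMO of partner B at B3LYP-D3(BJ)/def2-SVP, 3.2 eV, is smaller than the gap from the HOMO of partner B to the LUMO of partner A at B3LYP-D3(BJ)/def2-SVP, 7.2 eV.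

Now ask what it costs to bend the two molecules into the geometry they have at the transition state. The electronic distortion energy of partner B at B3LYP-D3(BJ)/def2-SVP in the gas phase, 19.1 kcal/mol, is smaller than that of partner A, 29.2 kcal/mol. Opposite that cost stands an electronic interaction energy of -38.5 kcal/mol between the two distorted partners at the transition state at B3LYP-D3(BJ)/def2-SVP in the gas phase. The 29.2 kcal/mol of electronic energy to distort partner A, the 19.1 kcal/mol of electronic energy to distort partner B and the electronic interaction energy of -38.5 kcal/mol between them add up to the barrier of 9.8 kcal/mol in electronic energy above the separated molecules at B3LYP-D3(BJ)/def2-SVP in the gas phase.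

For the step as a whole, the calculation gives a 12.8 kcal/mol barrier in electronic energy above the separated molecules at M06-2X/def2-TZVP//B3LYP-D3(BJ)/def2-SVP in the gas phase. The blind forecast of 17.0 kcal/mol for the barrier in electronic energy above the separated molecules at M06-2X/def2-TZVP//B3LYP-D3(BJ)/def2-SVP in the gas phase turned out 4.2 kcal/mol too high. Between the two sides of the arrow lies a reaction energy of -4.6 kcal/mol in electronic energy between the separate, relaxed molecules of the two sides at M06-2X/def2-TZVP//B3LYP-D3(BJ)/def2-SVP in the gas phase.

That leaves the question of how far the bonds have changed at the transition state. For this part, charges are IAO charges and bond orders are Wiberg bond orders in the IAO basis, at B3LYP-D3(BJ)/def2-SVP.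

Begin with the charge. Partner A has given up 0.40 e of charge at the transition state, and partner B has taken up 0.40 e of charge at the transition state. Within partner B, C1 moves from a charge of 0.24 e on C1 at the reactant end of the path to a charge of 0.08 e on C1 at the transition state. O7 moves from a charge of -0.34 e on O7 at the reactant end of the path to a charge of -0.52 e on O7 at the transition state.

In the ring of partner A, the calculation has a bond order of 1.65 for C8-C3, a bond order of 1.17 for C6-C8 and a bond order of 1.17 for C3-C9. The carbonyl of partner B shows a bond order of 1.32 for C1-O7.

The two new bonds are the heart of the matter. The bond order of C6-C1 at the transition state, 0.62, is larger than that of C9-O7, 0.31. C6-C1 stands at 68% of its change in bond order at the transition state, while C9-O7 stands at 35% of its change in bond order. On average the two forming bonds stand at 52% of their change in bond order, with a synchronicity of 0.68 at the transition state.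

The blind forecast that the transition state would be early does not hold: the transition state is central.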